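Which bonds have to be made, and which broken, between which labelled atoms, in `Clc1cccc([N:2]=[N+:9]=[N-:5])c1.C[C:1]#[C:7]Br>>C[c:1]1[n:2](-c2cccc(Cl)c2)[n:9][n:5][c:7]1Br`?

The step drawn here, read from left to right, is a 1,3-dipolar cycloaddition of an azide to an alkyne.

What stands on the left? Two molecules. One is an aryl azide: a chain of three nitrogens, N2, N9 and N5, with N2 attached to a benzene ring that carries a chlorine meta to the chain. As drawn, N9 has a formal positive charge and N5 a formal negative charge. The other molecule is a bromoalkyne, in which C1 and C7 share a triple bond.

Which bonds are new on the right? Two bonds form, and each links an end of the azide chain to an end of the alkyne. N2-C1 joins the nitrogen bearing the chlorophenyl ring to the carbon bearing the methyl group. N5-C7 joins the unsubstituted end of the chain to the carbon bearing the bromine.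

Which bonds are gone? The drawing marks no bond as broken. C1-C7, a triple bond on the left, is a ring bond on the right, and N2-N9 and N9-N5, drawn double on the left, are ring bonds as well.

What stands on the right? One molecule with no formal charges, a triazole: a ring of five atoms, three of them nitrogen and two of them carbon.

The class is one in which two molecules become one; both reaction energies are taken between the separate, relaxed molecules of the two sides, the reactant side's energy being taken off the product side's; a single level serves throughout, B3LYP-D3(BJ)/def2-SVP in the gas phase, for geometries and harmonic frequencies too. This step's reaction energy: -72.1 kcal/mol in electronic energy, -67.9 kcal/mol with zero-point energy; the correction is +4.2 kcal/mol. The correction is a change in zero-point energy, the energy that every vibration keeps even at absolute zero: two molecules end as one, so free motion has turned into further vibrations, and the product side holds more zero-point energy. Over all 22,029 computed steps in which two molecules become one, whatever their class, none larger than 28 non-hydrogen atoms, the correction has a median of +4.5 kcal/mol, and four in five lie between +3.4 kcal/mol and +5.6 kcal/mol; where no class is known, add 4.5 kcal/mol to the electronic reaction energy and keep a margin of 1.1 kcal/mol. That count is mostly of cycloadditions, though, and a whole class of any kind can lie outside its margin. +4.9 kcal/mol is the median correction of 427 counted steps of this one class; four in five of them lie from +4.3 kcal/mol to +5.3 kcal/mol; this step's own correction lies under that range. The class's rule gives a further step's reaction energy with zero-point energy as its electronic reaction energy plus 4.9 kcal/mol, give or take 0.6 kcal/mol, that range's farthest reach from its median; what the margin covers is the correction's spread, not the error of a reaction energy. Worked on this step, the rule by the count of molecules gives -67.6 kcal/mol; computed: -67.9 kcal/mol; 0.3 kcal/mol apart, inside the count's margin of 1.1 kcal/mol. With the class's median instead, -72.1 kcal/mol plus 4.9 kcal/mol makes -67.2 kcal/mol, 0.7 kcal/mol away from the computed -67.9 kcal/mol, outside the class's margin of 0.6 kcal/mol; on this step the rule by the count of molecules is the closer of the two.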